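Notes to self on `CC(C)(C)[C:5](=[O:3])[CH:9](O)[OH:4]>>CC(C)(C)[CH:5]([OH:3])[C:9](O)=[O:4]`. Start with what is drawn. In `CC(C)(C)[C:5](=[O:3])[CH:9](O)[OH:4]` a tert-butyl group sits on C5, and C5 is the ketone carbon, double-bonded to O3. Its neighbour C9 carries two hydroxyl groups and the hydrogen H9. One of those hydroxyl groups is O4 with its hydrogen H4; the other hydroxyl group takes no part. In the product `CC(C)(C)[CH:5]([OH:3])[C:9](=[O:4])O` the carbon C5 has a hydrogen and a hydroxyl group, and C9 has become the carbon of a carboxylic acid.

The bookkeeping is short. Two hydrogens change places. C9-H9 breaks and C5-H9 forms, so H9 moves between neighbouring carbons. O4-H4 breaks and O3-H4 forms, so H4 moves from one oxygen to the other. C5-O3 drops to a single bond, and C9-O4 rises to a double bond. At the transition state the reacting atoms form a ring of six atoms.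

What would one say from the structures alone? The forecaster pictured H9 travelling as a hydride and H4 as a proton. It reasoned that loss of H4 would leave alkoxide character on O4, and that this would push electron density toward C9 and send H9 across. The proton hand-over was therefore expected to come ahead of the hydride move. The forecaster concluded that the path would run in two stages through a single transition state, proton stage and then hydride stage. For the height, the forecaster argued that a hydride crossing between adjacent carbons with no outside acid or base should be costly, and that the internal proton relay and a strongly favourable reaction should soften it. For the position, the forecaster thought that the favourable energy would pull the transition state toward the reactant side, but that the heavy-atom rearrangement would keep it midway, so its guess was central.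

Now the computed path, walked from the reactant end. Conventions so I do not mix them up afterwards: barriers are counted from the minimum at the reactant end of the path; unless something else is named they are given in electronic energy, in the gas phase, at B3LYP-D3(BJ)/def2-SVP. Also, the bond orders are of Wiberg's kind, in the IAO basis.

At the start of the stretch, look at where H4 stands between its two oxygens and at how H9 still sits on C9: 3% into the stretch of the path in which the bonds change, the electronic energy at B3LYP-D3(BJ)/def2-SVP in the gas phase stands at 8.2 kcal/mol above the minimum at the reactant end of the path; C5-H9 is 2.01 Å long (bond order 0.02), O3-H4 is 1.66 Å long (0.12), C9-H9 is 1.13 Å long (0.87), O4-H4 is 0.98 Å long (0.74).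

Next question: where is the top? In the calculation, the transition state lies at 49% of the stretch of the path in which the bonds change. About that location, the blind forecast that the transition state would be central holds: judged by how far the bond changes have come, the transition state is central.

How high is it? The path's own top corresponds to a barrier of 39.6 kcal/mol in electronic energy above the minimum at the reactant end of the path at B3LYP-D3(BJ)/def2-SVP in the gas phase. A single-point check on the same geometry yields a barrier of 41.6 kcal/mol in electronic energy above the minimum at the reactant end of the path at ωB97M-V/def2-TZVP//B3LYP-D3(BJ)/def2-SVP in the gas phase. The blind forecast of 38.0 kcal/mol for the barrier in electronic energy above the minimum at the reactant end of the path at B3LYP-D3(BJ)/def2-SVP in the gas phase was 1.6 kcal/mol too low, which counts as a hit.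

Which hydrogen goes when? For the oxygen pair, along the path O4-H4 and O3-H4 change together. The midpoint markers are worth keeping: O4-H4 reaches half of its change at 29% of the stretch of the path in which the bonds change, and C9-H9 reaches half of its change at 55% of that stretch. Concerning the sequence, the blind forecast that O4-H4 would change before C9-H9 along the path holds: along the path O4-H4 changes before C9-H9. On the shape of the path as a whole, the forecast that the path would run in two stages does not hold: along the path the bonds change in one stage.

Finally the product end, where the thing to check is the former H9 on C5 and the former H4 on O3: 95% into the stretch of the path in which the bonds change, the electronic energy at B3LYP-D3(BJ)/def2-SVP in the gas phase stands at 3.2 kcal/mol above the minimum at the reactant end of the path; C5-H9 is 1.15 Å long (bond order 0.82), O3-H4 is 0.98 Å long (0.78), C9-H9 is 1.77 Å long (0.05), O4-H4 is 1.80 Å long (0.08).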